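`C[C@@H](c1ccc(Br)cc1)[CH:8]=[O+:9][BH-:4](C)C`

On the boron atom B4 of `C[C@@H](c1ccc(Br)cc1)[CH:8]=[O+:9][BH-:4](C)C` sit two methyl groups, the hydrogen H4 and the oxygen O9; next to the carbon C8 stands a stereogenic carbon that bears a methyl group, a hydrogen and a phenyl ring with bromine para to that carbon, and the step leads to `C[C@@H](c1ccc(Br)cc1)[CH2:8][O:9][B:4](C)C`. As drawn, from left to right, this step is a hydride shift from boron to carbon in the Lewis adduct of a borane and a carbonyl compound.

B4 carries four substituents and a formal negative charge. O9 is drawn with a formal positive charge, and it stands between B4 and C8, joined to B4 by a single bond and to C8 by a double bond. The adduct as a whole is neutral, its two formal charges standing on neighbouring atoms. C8 has three neighbours: O9, the stereogenic carbon and one hydrogen. H4 starts on boron, and C8 is the atom that receives it, with O9 as the one atom between B4 and C8.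

The B4-H4 bond breaks and the H4-C8 bond forms. C8-O9 drops to a single bond in the same step. The link between B4 and O9 is drawn as a single bond on both sides of the arrow. The methyl groups on B4, the stereogenic carbon with its drawn configuration and the bromine-bearing ring appear on both sides, and none of their bonds stands among those that change. New in the product is the H4-C8 bond: C8 now bears two hydrogens, B4 has three neighbours, namely its two methyl groups and O9, and both formal charges are gone.

In this class one molecule passes through the saddle point; level, geometries and harmonic frequencies: B3LYP-D3(BJ)/def2-SVP, gas phase; both barriers count from the reactant at its lowest located minimum. Zero-point energy is what a molecule's vibrations keep at absolute zero; a barrier takes in its change from starting point to saddle point. A correction of -0.7 kcal/mol leads from 12.3 kcal/mol in electronic energy to 11.6 kcal/mol with zero-point energy. Four in five of 177 counted reactions of the class show a correction from -1.2 kcal/mol to -0.7 kcal/mol, median -0.9 kcal/mol. What to try on a further reaction of the class: take off 0.9 kcal/mol, allow a margin of 0.3 kcal/mol; at least four cases in five stayed inside that. Here: 12.3 kcal/mol less 0.9 kcal/mol leaves 11.4 kcal/mol, against 11.6 kcal/mol computed: 0.2 kcal/mol apart, inside the margin.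

How often such an estimate holds was counted on some computed cases of the class; for further cases it may hold less often.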